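`C[N+:1]([CH-:2][C:7](OC(F)(F)F)=[CH2:3])=[CH2:4]>>C[N:1]1[CH:2]=[C:7](OC(F)(F)F)[CH2:3][CH2:4]1`

`CC(C)(C)O[C:7](=[CH2:3])[CH-:2][N+:1](C)=[CH2:4]>>CC(C)(C)O[C:7]1=[CH:2][N:1](C)[CH2:4][CH2:3]1`

The two reactions drawn here belong to one class: read from left to right, each is a 1,5-electrocyclisation of a C-vinyl azomethine ylide.

The single change between the two structures lies on C7: the trifluoromethoxy member carries a trifluoromethoxy group there and the tert-butoxy member a tert-butoxy group, each joined to C7 through its oxygen. Everything else is common to the two reactants. Each is an open-chain molecule with a positive formal charge on N1 and a negative formal charge on C2. N1 bears a methyl group, a single bond to C2 and a double bond to the methylene carbon C4. C2 is bonded to C7, and C7 is double-bonded to the methylene carbon C3. C3 and C4 are the two ends of the chain. In both reactions one new bond forms, C4-C3, and none breaks. N1-C4 drops to a single bond, C7-C3 drops to a single bond, and C2-C7 rises to a double bond. The changed group sits on C7, next to C3, an atom that gains a bond, and its own bond to C7 stays in place. Each product is a neutral five-membered ring of N1, C2, C7, C3 and C4 that keeps the methyl group on N1 and the changed group on C7.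

No lower barrier is named where the two lie within 1.0 kcal/mol; the barriers are given at B3LYP-D3(BJ)/def2-SVP, in the gas phase, all of them; the geometries come from B3LYP-D3(BJ)/def2-SVP for both kinds of energy, the harmonic frequencies from the same level; for either member a barrier is the height above the reactant at its lowest located minimum; the free energies are for 298.15 K, each molecule taken as an ideal gas at 1 atm.

In electronic energy, the trifluoromethoxy member has a barrier of 10.8 kcal/mol and the tert-butoxy member one of 10.1 kcal/mol: 0.7 kcal/mol apart, and so too close to call.

The barriers in free energy are 11.6 kcal/mol for the trifluoromethoxy member and 10.4 kcal/mol for the tert-butoxy member; the tert-butoxy member's is the lower by 1.2 kcal/mol.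

From electronic energy to free energy the trifluoromethoxy member's barrier moves by +0.8 kcal/mol and the tert-butoxy member's by +0.3 kcal/mol; the gap, the tert-butoxy member's barrier less the trifluoromethoxy member's, goes from -0.7 kcal/mol to -1.2 kcal/mol: a move of 0.5 kcal/mol.

For the 123 pairs counted in this class, which 79 reactions make up, by size, the median move is 0.3 kcal/mol for a barrier and 0.3 kcal/mol for a gap, and eight gaps of ten move by 0.6 kcal/mol or less; 61 of the pairs have a gap that is called in electronic energy: in free energy the order is kept in 58 of these, turned round in none and too close to call in 3; this pair is one of those counted.

Should a further pair of this class come up, the gap in electronic energy stands for the gap in free energy, give or take 0.6 kcal/mol in eight cases of ten; the barriers themselves move no further in this class: 0.3 kcal/mol in the median against 0.3 kcal/mol; how true the harmonic treatment is lies outside these numbers.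

The gap of this pair moves by 0.5 kcal/mol, which lies within the 0.6 kcal/mol that covers eight cases of ten; too close to call in electronic energy, the pair's order is called in free energy: the tert-butoxy member has the lower barrier.

How often such an estimate holds was counted on some computed cases of the class; for further cases it may hold less often.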